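`O=S(=O)(c1ccccc1)[CH:4]=[N+:3]=[N-:6].FC(F)[C:1]#[CH:5]>>O=S(=O)(c1ccccc1)[C@@H:4]1[N:3]=[N:6][CH:5]=[C:1]1C(F)F`

`O=S(=O)(c1ccccc1)[CH:4]=[N+:3]=[N-:6].N#CC[C:1]#[CH:5]>>N#CC[C:1]1=[CH:5][N:6]=[N:3][C@H:4]1S(=O)(=O)c1ccccc1`

One class holds both reactions shown: taken from left to right as drawn, either one is a 1,3-dipolar cycloaddition of a diazo compound to an alkyne.

Both reactions have the same diazo compound on the left-hand side, `O=S(=O)(c1ccccc1)[CH:4]=[N+:3]=[N-:6]`: C4 bears a hydrogen and a phenylsulfonyl group and is doubly bonded to N3, which carries a formal positive charge, while N6 at the end of the chain carries a formal negative charge. Its partner on that side is a terminal alkyne with the triple bond C1-C5 and a hydrogen on C5: `FC(F)[C:1]#[CH:5]` in the difluoromethyl member and `N#CC[C:1]#[CH:5]` in the cyanomethyl member. The right-hand side of each reaction is one neutral molecule with a five-membered ring, running through C4, N3, N6, C5 and C1 and back to C4: `O=S(=O)(c1ccccc1)[C@@H:4]1[N:3]=[N:6][CH:5]=[C:1]1C(F)F` in the difluoromethyl member and `N#CC[C:1]1=[CH:5][N:6]=[N:3][C@H:4]1S(=O)(=O)c1ccccc1` in the cyanomethyl member. Two bonds are new on that side, C4-C1 and N6-C5, and they close the ring. C4-N3 drops to a single bond, C1-C5 is a double bond in place of the triple bond, and the formal charges on N3 and N6 are gone. The one group that changes from member to member stands on C1, an atom whose bonds change, and it is attached directly to that atom on both sides of each reaction. In the difluoromethyl member, the attached carbon bears two fluorine atoms and a hydrogen; in the cyanomethyl member, it is a methylene carbon bearing the cyano group, which stands one atom removed from C1.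

A difference of 1.0 kcal/mol or less is too close to call; above that, the lower reaction energy is the more negative or less positive one; one definition serves both members: right-hand side less left-hand side, taken between the separate, relaxed molecules of the two sides; the same structures, those optimised at B3LYP-D3(BJ)/def2-SVP, are used at both levels; neither the kind of energy nor the medium changes: each number is an electronic reaction energy in the gas phase. For the reaction energy at M06-2X/def2-TZVP the calculation returns -54.5 kcal/mol for the difluoromethyl member and -53.3 kcal/mol for the cyanomethyl member; the difluoromethyl member's reaction energy is the lower of the two, by 1.2 kcal/mol. Taken at ωB97M-V/def2-TZVP, the reaction energy is -58.9 kcal/mol in the difluoromethyl member's case and -58.2 kcal/mol in the cyanomethyl member's: a difference of 0.7 kcal/mol, too close to call. On paper, the cyanomethyl member's reaction forwards and the difluoromethyl member's backwards add up to an exchange, whose energy is the cyanomethyl member's reaction energy less the difluoromethyl member's. The shifts from M06-2X/def2-TZVP to ωB97M-V/def2-TZVP are -4.4 kcal/mol (the difluoromethyl member) and -4.9 kcal/mol (the cyanomethyl member); the difference between the two changes by 0.5 kcal/mol, from +1.2 kcal/mol to +0.7 kcal/mol. From 315 reactions of this class 329 pairs were formed and counted: the median shift of a reaction energy is 5.1 kcal/mol in size, the median change of a difference 0.4 kcal/mol; eight in ten differences change by 0.7 kcal/mol or less; 261 pairs can be ranked at M06-2X/def2-TZVP, and at ωB97M-V/def2-TZVP the ranking is unchanged in 254, reversed in none and lost, as too close, in 7; that count includes this pair. On a further pair from this class, the difference at M06-2X/def2-TZVP serves as the estimate at ωB97M-V/def2-TZVP, to within 0.7 kcal/mol eight times out of ten; the lower member stays the lower in 254 of 261 pairs that can be ranked; one reaction energy alone shifts by 5.1 kcal/mol in the median, at least double the 0.4 kcal/mol of a difference; the 0.7 kcal/mol reflects how the differences scatter, not how accurate either level is. This pair's own difference changes by 0.5 kcal/mol between the two settings, within the rule's 0.7 kcal/mol; the difluoromethyl member lies lower at M06-2X/def2-TZVP, while at ωB97M-V/def2-TZVP no lower member can be named.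

How often such an estimate holds was counted on some computed cases of the class; for further cases it may hold less often.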